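In `CC(C)O[C:5]([N-:2][N+:3]#[C:6]C)=[C:8](C)[CH3:1]>>CC(C)O/[C:5](=[N:2]/[N:3]=[CH:6]/C)[C:8](C)=[CH2:1]`, H1 is one of three hydrogens on C1, the carbon of a methyl group attached to C8, while C6 carries a methyl group and is triple-bonded to N3. As drawn, from left to right, this step is a [1,6] shift of hydrogen from a methyl group, cis to the dipole on the far carbon of the vinyl group, to the nitrile carbon of an N-vinyl nitrile imine, giving an azine. This shift is one of two rival steps of this nitrile imine, and this calculation does not show it to beat the other, ring closure to a 4H-pyrazole; with an alkoxy group on its inner carbon the product has an azine's skeleton, but strictly it is a hydrazonate ester. The reactant is an open chain with two formal charges, positive on N3 and negative on N2. N2 links N3 to C5. C5 carries the isopropoxy group through its oxygen and is double-bonded to C8, and C8 bears C1 and a second methyl group. The product is an open chain with no formal charge. The new bond on the product side is H1-C6, and the bond that is gone is H1-C1: H1 passes from C1 to C6. C1 is a terminal methylene carbon in the product, and C1-C8 rises to a double bond. C8-C5 drops to a single bond, and C5-N2 rises to a double bond. N3-C6, a triple bond in the reactant, is a double bond in the product, where C6 carries the former H1, its methyl group and N3. A reaction energy is the difference between the reactant and the product, each at its lowest located minimum; the two levels differ in how the energy is computed, not in the structures: the geometries are those of B3LYP-D3(BJ)/def2-SVP; all energies are electronic energies in the gas phase. This step's reaction energy reads -26.6 kcal/mol at B3LYP-D3(BJ)/def2-SVP and -33.3 kcal/mol at ωB97M-V/def2-TZVP: the reaction energy shifts by -6.7 kcal/mol. For this class (99 counted steps), the median shift is -7.2 kcal/mol and eight of ten fall between -8.6 kcal/mol and -5.9 kcal/mol; among those counted, this step lies inside that span. With a further step of this class in hand, take 7.2 kcal/mol off the value at B3LYP-D3(BJ)/def2-SVP, and the result estimates that step's reaction energy at ωB97M-V/def2-TZVP, give or take 1.4 kcal/mol, that span's farthest reach from its median; the margin is on the shift between the two levels alone, not on how accurate either level is. Applied to this step, the rule turns -26.6 kcal/mol into -33.8 kcal/mol (less 7.2 kcal/mol); the calculation at ωB97M-V/def2-TZVP has -33.3 kcal/mol, a gap of 0.5 kcal/mol, inside the margin; if the 7.2 kcal/mol is left out, the gap comes to 6.7 kcal/mol.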